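`CC(C)/[CH:3]=[S+:1]/[O-:7].O=C[CH:2]=[CH2:4]`

The ring in which the bonds change has five atoms at the transition state, C3, S1, O7, C2 and C4, in the reaction `CC(C)/[CH:3]=[S+:1]/[O-:7].O=C[CH:2]=[CH2:4]>>CC(C)[C@@H:3]1[S:1][O:7][C@H:2](C=O)[CH2:4]1`. The step drawn here, read from left to right, is a 1,3-dipolar cycloaddition of a sulfine (a thiocarbonyl oxide) to an alkene.

Read the partners as drawn. In `CC(C)/[CH:3]=[S+:1]/[O-:7]`, C3 carries the isopropyl group and a hydrogen and is double-bonded to S1, which bears a formal plus charge and carries O7 with a formal minus charge. In `[CH2:4]=[CH:2]C=O`, C2 carries the aldehyde group and C4 is the methylene end of the double bond. Two bonds form, C3-C4 and O7-C2. C3-S1 drops to a single bond, and C4-C2 drops to a single bond. The product `CC(C)[C@H:3]1[CH2:4][C@@H:2](C=O)[O:7][S:1]1` is a ring of five atoms, with S1 still bonded to O7.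

This saddle point is endo, with the aldehyde's carbonyl group s-trans to the reacting C4-C2 double bond. It and the minima on both sides were optimised at B3LYP-D3(BJ)/def2-SVP, and each of the five other levels is a single point on those geometries. When I meet a barrier, my first question is about its level. How high is the climb from the two separated molecules to this saddle point? How far does that number differ from level to level?

What follows is electronic energy at B3LYP-D3(BJ)/def2-SVP in the gas phase wherever nothing else is named, with each barrier counted from the separated molecules. Begin with the basis set held as it is: set against B3LYP-D3(BJ)/def2-SVP, B3LYP/def2-SVP//B3LYP-D3(BJ)/def2-SVP raises the barrier, counted from the separated molecules, by 8.4 kcal/mol, both in electronic energy in the gas phase. Now change the basis set alone: set against B3LYP-D3(BJ)/def2-SVP, B3LYP-D3(BJ)/6-31G(d)//B3LYP-D3(BJ)/def2-SVP moves the barrier, counted from the separated molecules, by 0.5 kcal/mol, which counts as about the same, both in electronic energy in the gas phase. The third single point changes functional and basis set in one move: set against B3LYP-D3(BJ)/def2-SVP, M06-2X/6-311+G(d,p)//B3LYP-D3(BJ)/def2-SVP raises the barrier, counted from the separated molecules, by 6.0 kcal/mol, both in electronic energy in the gas phase. Return to the original basis set with another functional: set against B3LYP-D3(BJ)/def2-SVP, ωB97X-D/def2-SVP//B3LYP-D3(BJ)/def2-SVP raises the barrier, counted from the separated molecules, by 5.2 kcal/mol, both in electronic energy in the gas phase. Give that same functional a new basis set: set against B3LYP-D3(BJ)/def2-SVP, ωB97X-D/def2-TZVP//B3LYP-D3(BJ)/def2-SVP raises the barrier, counted from the separated molecules, by 13.5 kcal/mol, both in electronic energy in the gas phase.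

Now the barriers themselves, in that same sequence. The level of the geometry has a 7.4 kcal/mol barrier in electronic energy above the separated molecules at B3LYP-D3(BJ)/def2-SVP in the gas phase. The opening single point comes out with a 15.8 kcal/mol barrier in electronic energy above the separated molecules at B3LYP/def2-SVP//B3LYP-D3(BJ)/def2-SVP in the gas phase. The change of basis set alone leaves an 8.0 kcal/mol barrier in electronic energy above the separated molecules at B3LYP-D3(BJ)/6-31G(d)//B3LYP-D3(BJ)/def2-SVP in the gas phase. The third single point brings a 13.4 kcal/mol barrier in electronic energy above the separated molecules at M06-2X/6-311+G(d,p)//B3LYP-D3(BJ)/def2-SVP in the gas phase. The fourth brings a 12.7 kcal/mol barrier in electronic energy above the separated molecules at ωB97X-D/def2-SVP//B3LYP-D3(BJ)/def2-SVP in the gas phase. The fifth closes the list with a 20.9 kcal/mol barrier in electronic energy above the separated molecules at ωB97X-D/def2-TZVP//B3LYP-D3(BJ)/def2-SVP in the gas phase.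

What separates the two sides of the drawn equation? The level of the geometry has a reaction energy of -42.8 kcal/mol in electronic energy between the separate, relaxed molecules of the two sides at B3LYP-D3(BJ)/def2-SVP in the gas phase. The opening single point comes out with a reaction energy of -34.0 kcal/mol in electronic energy between the separate, relaxed molecules of the two sides at B3LYP/def2-SVP//B3LYP-D3(BJ)/def2-SVP in the gas phase. The change of basis set alone leaves a reaction energy of -41.0 kcal/mol in electronic energy between the separate, relaxed molecules of the two sides at B3LYP-D3(BJ)/6-31G(d)//B3LYP-D3(BJ)/def2-SVP in the gas phase. The third single point brings a reaction energy of -45.3 kcal/mol in electronic energy between the separate, relaxed molecules of the two sides at M06-2X/6-311+G(d,p)//B3LYP-D3(BJ)/def2-SVP in the gas phase. The fourth brings a reaction energy of -48.4 kcal/mol in electronic energy between the separate, relaxed molecules of the two sides at ωB97X-D/def2-SVP//B3LYP-D3(BJ)/def2-SVP in the gas phase. The fifth closes the list with a reaction energy of -29.9 kcal/mol in electronic energy between the separate, relaxed molecules of the two sides at ωB97X-D/def2-TZVP//B3LYP-D3(BJ)/def2-SVP in the gas phase.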